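Start from the drawing: `C[SiH:4](C)[O:1]/[CH:8]=[CH:2]\[C:5](c1ccc(Cl)cc1)=[O:3]>>C[SiH:4](C)[O:3]/[C:5](c1ccc(Cl)cc1)=[CH:2]\[CH:8]=[O:1]`. On the left, Si4 carries two methyl groups and one hydrogen and is bonded to O1. O1 is bonded to C8, a carbon with one hydrogen, and C8 is double-bonded to C2. C2 is bonded to C5, the carbonyl carbon, which bears O3 and a chlorophenyl group. On the right, Si4 is bonded to O3, and C8 is an aldehyde carbon with O1 on it. C5 still bears the chlorophenyl group.

What must change: O3-Si4 forms and O1-Si4 breaks. Along the chain, C5-C2 rises to a double bond and C8-O1 rises to a double bond, while O3-C5 drops to a single bond and C2-C8 drops to a single bond. So a ketone on the left turns into an aldehyde on the right, and the silyl group changes oxygens.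

As drawn, from left to right, this step is a 1,5-shift of a silyl group between the two oxygens of a silyl enol ether of a 1,3-dicarbonyl compound.

The saddle point and the minima on both sides were optimised at B3LYP-D3(BJ)/def2-SVP, the geometry's own level. The other levels are single points on those geometries, taken in the order M06-2X/def2-TZVP, PBE0-D3(BJ)/def2-TZVP, ωB97X-D/def2-TZVP. What does each of them do to the barrier? How high is the barrier at each level? And what separates the two sides in energy at each level?

Energies are given in electronic energy at B3LYP-D3(BJ)/def2-SVP in the gas phase, unless something else is named, and a barrier is counted from the reactant at its lowest located minimum.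

Shifts go down in these notes ahead of the barriers themselves. Set against B3LYP-D3(BJ)/def2-SVP, M06-2X/def2-TZVP//B3LYP-D3(BJ)/def2-SVP raises the barrier, counted from the reactant at its lowest located minimum, by 1.6 kcal/mol, both in electronic energy in the gas phase. For the second single point, set against B3LYP-D3(BJ)/def2-SVP, PBE0-D3(BJ)/def2-TZVP//B3LYP-D3(BJ)/def2-SVP moves the barrier, counted from the reactant at its lowest located minimum, by 0.8 kcal/mol, which counts as about the same, both in electronic energy in the gas phase. For the third single point, set against B3LYP-D3(BJ)/def2-SVP, ωB97X-D/def2-TZVP//B3LYP-D3(BJ)/def2-SVP raises the barrier, counted from the reactant at its lowest located minimum, by 1.5 kcal/mol, both in electronic energy in the gas phase.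

Now the barriers themselves, in the same order of levels. On the geometries optimised at B3LYP-D3(BJ)/def2-SVP, the saddle point's and those of the minima on both sides, the barrier in electronic energy above the reactant at its lowest located minimum in the gas phase comes to 7.4 kcal/mol at B3LYP-D3(BJ)/def2-SVP, 9.0 kcal/mol at M06-2X/def2-TZVP, 6.6 kcal/mol at PBE0-D3(BJ)/def2-TZVP and 8.9 kcal/mol at ωB97X-D/def2-TZVP.

Last question: the two sides of the step. Reactant and product are both silyl enol ethers, and the calculation has a 0.3 kcal/mol reaction energy in electronic energy between the separate, relaxed molecules of the two sides at B3LYP-D3(BJ)/def2-SVP in the gas phase. The first single point has a 0.7 kcal/mol reaction energy in electronic energy between the separate, relaxed molecules of the two sides at M06-2X/def2-TZVP//B3LYP-D3(BJ)/def2-SVP in the gas phase. The second single point has a 0.5 kcal/mol reaction energy in electronic energy between the separate, relaxed molecules of the two sides at PBE0-D3(BJ)/def2-TZVP//B3LYP-D3(BJ)/def2-SVP in the gas phase. The third single point has a 0.9 kcal/mol reaction energy in electronic energy between the separate, relaxed molecules of the two sides at ωB97X-D/def2-TZVP//B3LYP-D3(BJ)/def2-SVP in the gas phase.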